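The vinyl member: `C=C[N:2]=[N+:4]=[N-:3].COC(=O)C[C:6]#[CH:1]>>C=C[n:2]1[n:4][n:3][cH:1][c:6]1CC(=O)OC`. The cyanomethyl member: `N#CC[N:2]=[N+:4]=[N-:3].COC(=O)C[C:6]#[CH:1]>>COC(=O)C[c:6]1[n:2](CC#N)[n:4][n:3][cH:1]1`. One class holds both reactions shown: taken from left to right as drawn, either one is a 1,3-dipolar cycloaddition of an azide to an alkyne.

Same in both: the alkyne on the left, `[CH:1]#[C:6]CC(=O)OC`, with a terminal triple bond between C6 and C1; C1 carries the hydrogen, and C6 carries a methylene that leads to the methyl ester group. Its partner on the left is an organic azide, a chain of three nitrogens: N2 carries the substituent, N4 sits in the middle with a formal plus charge, and N3 is the end atom with a formal minus charge. The right-hand side of each reaction is a single molecule with a five-membered ring of three nitrogens and two carbons. The ring closes through two new bonds, N2-C6 and N3-C1, in the vinyl member and the cyanomethyl member alike. No link between two atoms is gone: the carbon-carbon triple bond gives way to a ring bond, and the formal charges of the azide disappear. The one changed group sits on N2 on both sides of the arrow, directly on an atom that takes on a new bond. In the vinyl member it is a vinyl group, its carbon-carbon double bond starting at the carbon bound to N2. In the cyanomethyl member it is a cyanomethyl group: a methylene on N2, with the cyano group on that methylene, one atom away from N2.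

The structures of reactants and products were optimised once, in the gas phase, and both media use them; neither the kind of energy nor the level changes: each number is an electronic reaction energy at B3LYP-D3(BJ)/def2-SVP; a difference of 1.0 kcal/mol or less is too close to call; above that, the lower reaction energy is the more negative or less positive one; both reaction energies are defined alike: the difference between the separate, relaxed molecules of the two sides, with the left-hand side subtracted. In the gas phase, -73.6 kcal/mol is computed as the reaction energy of the vinyl member, -79.7 kcal/mol as that of the cyanomethyl member: a difference of 6.1 kcal/mol, and the cyanomethyl member lies lower. For the reaction energy in a conductor-like polarizable continuum model of acetonitrile the calculation returns -73.8 kcal/mol for the vinyl member and -77.4 kcal/mol for the cyanomethyl member; the two differ by 3.6 kcal/mol, with the cyanomethyl member the lower. Run the cyanomethyl member's reaction forwards and the vinyl member's backwards, on paper: the energy of that exchange is the cyanomethyl member's reaction energy less the vinyl member's. On going from the gas phase to the conductor-like model of acetonitrile the reaction energy of the vinyl member shifts by -0.2 kcal/mol, the one of the cyanomethyl member by +2.3 kcal/mol; the difference was -6.1 kcal/mol and becomes -3.6 kcal/mol: a change of 2.5 kcal/mol. Within the class (420 counted pairs from 327 reactions), this change of medium shifts a reaction energy by 1.2 kcal/mol and the difference within a pair by 0.4 kcal/mol, median sizes; in eight pairs out of ten the difference changes by at most 1.0 kcal/mol; ranking is possible in the gas phase for 264 pairs: in the conductor-like model of acetonitrile the ranking comes out the same in 215, opposite in 1, too close to call in 48; this pair was itself counted. If a further pair from the class is to be judged, the difference in the gas phase is kept as the estimate in the conductor-like model of acetonitrile, with 1.0 kcal/mol either way covering eight cases out of ten; the lower member stays the lower in 215 of 264 pairs that can be ranked; single reaction energies are shifted at least twice as much, 1.2 kcal/mol against 0.4 kcal/mol in the median; agreement between the two settings is counted; the accuracy of the continuum model is a separate matter. Held against that rule, this pair's difference changes by 2.5 kcal/mol, outside the rule's 1.0 kcal/mol; the cyanomethyl member stays the lower member, in the gas phase and in the conductor-like model of acetonitrile.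

How often such an estimate holds was counted on some computed cases of the class; for further cases it may hold less often.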